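`O=[N+]([O-])c1ccc([N:4]2[C:5](=O)[CH2:6][CH2:3]2)cc1`

Bonds to keep straight: C6-C5, C3-N4, C6-C3 and N4-C5, all in `O=[N+]([O-])c1ccc([N:4]2[C:5](=O)[CH2:6][CH2:3]2)cc1>>O=[N+]([O-])c1ccc([N:4]=[C:5]=O)cc1.[CH2:6]=[CH2:3]`. C6-C5 breaks and C3-N4 breaks. C6-C3 rises to a double bond, and N4-C5 rises to a double bond. The ring as drawn has four atoms, N4, C5, C6 and C3, with the carbonyl oxygen on C5 and the nitro-substituted benzene ring on N4. That benzene ring and its nitro group come through the drawing unchanged. As drawn, from left to right, this step is a [2+2] cycloreversion of a beta-lactam to an alkene and an isocyanate.

Note to self on where the structures come from: the saddle point and the minima on both sides were optimised at B3LYP-D3(BJ)/def2-SVP in gas phase, and every other level in these notes is a single point on those geometries.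

Open questions. How high is the saddle point above the ring? What does it cost to reach the two separate products? And what number does each other level attach to this one saddle point?

Convention for these notes: barriers are counted from the reactant at its lowest located minimum; unless something else is named they are given in electronic energy, in the gas phase, at B3LYP-D3(BJ)/def2-SVP. Start with the level of the geometry. The calculation gives a barrier in electronic energy above the reactant at its lowest located minimum at B3LYP-D3(BJ)/def2-SVP in the gas phase that comes to 57.8 kcal/mol. On the product side stands a reaction energy of 22.4 kcal/mol in electronic energy between the separate, relaxed molecules of the two sides at B3LYP-D3(BJ)/def2-SVP in the gas phase.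

Next, take away the dispersion term and leave the basis set alone. That single point has a barrier in electronic energy above the reactant at its lowest located minimum at B3LYP/def2-SVP//B3LYP-D3(BJ)/def2-SVP in the gas phase that comes to 57.5 kcal/mol. Its product side shows a reaction energy of 17.4 kcal/mol in electronic energy between the separate, relaxed molecules of the two sides at B3LYP/def2-SVP//B3LYP-D3(BJ)/def2-SVP in the gas phase. At B3LYP-D3(BJ)/def2-SVP, in electronic energy, the D3(BJ) dispersion term moves the barrier, counted from the reactant at its lowest located minimum, by 0.3 kcal/mol, which counts as about the same.

Now put the dispersion term back and change the basis set alone. This single point yields a barrier in electronic energy above the reactant at its lowest located minimum at B3LYP-D3(BJ)/6-31G(d)//B3LYP-D3(BJ)/def2-SVP in the gas phase that comes to 55.6 kcal/mol. For the product side, write down a reaction energy of 23.5 kcal/mol in electronic energy between the separate, relaxed molecules of the two sides at B3LYP-D3(BJ)/6-31G(d)//B3LYP-D3(BJ)/def2-SVP in the gas phase. Going from B3LYP-D3(BJ)/def2-SVP to B3LYP-D3(BJ)/6-31G(d)//B3LYP-D3(BJ)/def2-SVP, in electronic energy in the gas phase, lowers the barrier, counted from the reactant at its lowest located minimum, by 2.2 kcal/mol.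

Two entries remain, each with a new functional and a new basis set at once. The first of them comes with a barrier in electronic energy above the reactant at its lowest located minimum at PBE0-D3(BJ)/def2-TZVP//B3LYP-D3(BJ)/def2-SVP in the gas phase that comes to 59.9 kcal/mol. Beside it goes a reaction energy of 26.0 kcal/mol in electronic energy between the separate, relaxed molecules of the two sides at PBE0-D3(BJ)/def2-TZVP//B3LYP-D3(BJ)/def2-SVP in the gas phase. Going from B3LYP-D3(BJ)/def2-SVP to PBE0-D3(BJ)/def2-TZVP//B3LYP-D3(BJ)/def2-SVP, in electronic energy in the gas phase, raises the barrier, counted from the reactant at its lowest located minimum, by 2.0 kcal/mol.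

Last entry for the saddle point: the calculation has a barrier in electronic energy above the reactant at its lowest located minimum at ωB97X-D/6-311+G(d,p)//B3LYP-D3(BJ)/def2-SVP in the gas phase that comes to 61.7 kcal/mol. The products stand at a reaction energy of 23.7 kcal/mol in electronic energy between the separate, relaxed molecules of the two sides at ωB97X-D/6-311+G(d,p)//B3LYP-D3(BJ)/def2-SVP in the gas phase. Going from B3LYP-D3(BJ)/def2-SVP to ωB97X-D/6-311+G(d,p)//B3LYP-D3(BJ)/def2-SVP, in electronic energy in the gas phase, raises the barrier, counted from the reactant at its lowest located minimum, by 3.9 kcal/mol.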